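Take this step, `OC[C:2](CCCC/[CH:4]=[CH:9]/[CH:7]=[CH2:1])=[CH2:8]>>OC[C@:2]12CCCC[C@H:4]1[CH:9]=[CH:7][CH2:1][CH2:8]2`, and look at what sits on the reacting atoms. C2 carries a hydroxymethyl group and one end of a chain of four methylene carbons, and C8 is a methylene end joined to C2 by a double bond. At the other end of that chain you find C4, the start of a diene that runs C4, C9, C7, C1, and C1 is a methylene end too. The step drawn here, read from left to right, is an intramolecular Diels-Alder reaction.

Which bonds have to change? Two bonds form, C1-C8 and C4-C2. In the drawn product, C7-C9 rises to a double bond, while C1-C7, C9-C4 and C8-C2 each drop to a single bond. You can also see that C2 ends up bonded to four carbons.

What would you expect from the structures alone? The forecaster reasoned that neither partner had an activating group, so no strong polarization would drive a stepwise route. It expected a path with a single stage. The forecaster argued that the tether would preorganize the two pi systems and lower the barrier somewhat. It reasoned that the cis ring fusion and the quaternary carbon at C2 would raise the barrier somewhat. The forecaster judged that C1-C8 would change before C4-C2, since it would join two terminal methylene carbons. The transition state was expected to sit centrally between the two ends of the path.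

Now you follow the path in the calculation. The setting, unless another is named: electronic energy, B3LYP-D3(BJ)/def2-SVP, the gas phase, with a barrier measured from the minimum at the reactant end of the path. Bond orders are Wiberg bond orders in the IAO basis and charges are IAO charges.

How many stages does the path have? The blind forecast that the path would run in one stage holds: the path has a single stage.

Where does the transition state lie? The transition state lies at 43% of the stretch of the path in which the bonds change. Keep your eye on C1-C8 and C4-C2 at that point: once 43% of the stretch of the path in which the bonds change lies behind, the electronic energy at B3LYP-D3(BJ)/def2-SVP in the gas phase has come to 24.2 kcal/mol above the minimum at the reactant end of the path; C1-C8 measures 2.11 Å (bond order 0.45), C4-C2 measures 2.44 Å (0.29). For the position of the saddle point, the blind forecast that the transition state would be central does not hold: at the transition state the two forming bonds stand, on average, at 37% of their change in bond order; under 40% counts as early and over 60% as late, so it is early; the per cent of the stretch measures something else, the place on the way.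

How high is the climb? You get a barrier of 29.9 kcal/mol above the minimum at the reactant end of the path, in electronic energy at ωB97M-V/def2-TZVP//B3LYP-D3(BJ)/def2-SVP in the gas phase. Beside it stands a barrier of 24.2 kcal/mol above the minimum at the reactant end of the path, in electronic energy at B3LYP-D3(BJ)/def2-SVP in the gas phase. The blind forecast of 27.0 kcal/mol for the barrier in electronic energy above the minimum at the reactant end of the path at B3LYP-D3(BJ)/def2-SVP in the gas phase was 2.8 kcal/mol too high.

Do C1-C8 and C4-C2 change together or one after the other? C1-C8 has made half of its change by 46% of the stretch of the path in which the bonds change, and C4-C2 has made half of its change by 55% of that stretch. The blind forecast that C1-C8 would change before C4-C2 along the path has the numbers leaning in its favor: they put C1-C8 ahead, though not by enough on every measure for a firm call.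

Look once more at C1-C8 and C4-C2: once 98% of the stretch of the path in which the bonds change lies behind, the electronic energy at B3LYP-D3(BJ)/def2-SVP in the gas phase has come to 15.6 kcal/mol below the minimum at the reactant end of the path; C1-C8 measures 1.56 Å (bond order 0.99), C4-C2 measures 1.82 Å (0.88). The point at 98% of that stretch is not the path's end: its energy stands 22.7 kcal/mol above the minimum at the product end of the path. The step as a whole comes with a -38.3 kcal/mol reaction energy between the minima at the two ends of the path, in electronic energy at B3LYP-D3(BJ)/def2-SVP in the gas phase.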